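`[H]/[N:6]=[CH:8]\[C:4](C)=[CH:9]\O`

What does a methyl group on C4 do to the closure of a four-membered ring when C4 itself takes on no new neighbour among the reacting atoms?

The two reactions to be set side by side are `[H]/[N:6]=[CH:8]\[C:4](C)=[CH:9]\O>>C[C:4]1=[CH:8][NH:6][CH:9]1O` for the methyl member and `[H]/[N:6]=[CH:8]\[CH:4]=[CH:9]\O>>O[CH:9]1[NH:6][CH:8]=[CH:4]1` for the hydrogen member. In both, a chain of four atoms, N6, C8, C4 and C9, closes on itself: the new bond C9-N6 forms between the two chain ends. C4-C9 drops to a single bond, C4-C8 rises to a double bond, and C8-N6 drops to a single bond. The hydroxyl group stands on C9 in both members. The varied group stands on C4, an inner atom of the chain that is bonded to C9, one terminus of the new bond, and that takes part in two of the bonds whose order shifts. C4 is thus a reacting atom, yet the bond being made is one position removed from it.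

Three questions are open. How high is the barrier in each member? How far has ring closure come at each transition state? Where does the step end in energy?

For what comes next, energies are given in electronic energy at ωB97M-V/def2-TZVP//B3LYP-D3(BJ)/def2-SVP in the gas phase, unless something else is named, and a barrier is counted from the minimum at the reactant end of the path. On the first question, the calculation gives that the barrier in electronic energy above the minimum at the reactant end of the path at ωB97M-V/def2-TZVP//B3LYP-D3(BJ)/def2-SVP in the gas phase of the methyl member and that of the hydrogen member lie 0.1 kcal/mol apart, which counts as about the same.

The transition states are taken up next, and here bond orders are Wiberg bond orders in the IAO basis, at B3LYP-D3(BJ)/def2-SVP. The bond to ask about is C9-N6, the only one that is made anew, with its carbon end next to the substituted atom. According to the calculation, the share of its change in bond order that C9-N6 has made at the transition state of the hydrogen member, 56%, and that at the transition state of the methyl member, 56%, are about the same. As for the position along the path, the transition state is central in both members.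

The third question concerns the azetine products, `C[C:4]1=[CH:8][NH:6][CH:9]1O` and `O[CH:9]1[CH:4]=[CH:8][NH:6]1`, in which C4 is one end of the ring double bond. For the two end points the calculation finds that the reaction energy in electronic energy between the minima at the two ends of the path at ωB97M-V/def2-TZVP//B3LYP-D3(BJ)/def2-SVP in the gas phase for the hydrogen member, 17.2 kcal/mol, is higher than that for the methyl member, 15.5 kcal/mol.

The barriers are also available at the level of the geometries themselves. There the calculation gives a barrier of 45.8 kcal/mol in electronic energy above the minimum at the reactant end of the path at B3LYP-D3(BJ)/def2-SVP in the gas phase for the methyl member. Its counterpart is a barrier of 46.8 kcal/mol in electronic energy above the minimum at the reactant end of the path at B3LYP-D3(BJ)/def2-SVP in the gas phase for the hydrogen member.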